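Bonds to make and break, reading the drawing `CO[C:9](=[O:4])[CH-:3][N+:1]#[C:5]C1CCCC1>>CO[c:9]1[o:4][c:5](C2CCCC2)[n:1][cH:3]1`: C5-O4 is the one bond to make, and the list of bonds to break is empty.

The step drawn here, read from left to right, is a ring closure of a C-acyl nitrile ylide to an oxazole.

Left side: one molecule, a methyl ester with its carbonyl carbon C9 bonded to C3. C3 bears a formal minus charge and one hydrogen, and N1 bears a formal plus charge and a triple bond to C5. Right side: also one molecule, with a five-membered ring, and every atom is formally neutral. Both sides have the same atoms, so the two are isomers.

O4 starts as the carbonyl oxygen on C9. C5 starts at the other end of the chain O4, C9, C3, N1, C5, and the new bond C5-O4 joins those two ends into the ring. Writing the product with localised bonds, C9-O4 drops to a single bond, C3-C9 rises to a double bond, and C5-N1 drops to a double bond. O4 is then a ring oxygen, bonded to both C5 and C9. At the reacting carbons, the methoxy group sits on C9 and the cyclopentyl group on C5.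

The class is one in which one molecule becomes another; both reaction energies are taken between the reactant and the product, each at its lowest located minimum, the reactant side's energy being taken off the product side's; energies, geometries and harmonic frequencies alike come from B3LYP-D3(BJ)/def2-SVP, gas phase; each species counts as an ideal gas at 1 atm, 298.15 K; what is called the entropy term is minus the temperature times the change of entropy: plus where entropy is lost, minus where it is gained.

For this step the calculation gives a reaction energy of -20.0 kcal/mol in electronic energy and of -17.1 kcal/mol in free energy: its correction is +2.9 kcal/mol.

+1.8 kcal/mol is the entropy term by itself: with the count of molecules unchanged, translation carries over and rotation nearly so; zero-point energy and thermal enthalpy make up the other +1.1 kcal/mol of the correction.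

Whatever the class, over 17,607 computed steps in which one molecule becomes another, the largest with 26 non-hydrogen atoms, the median correction is +0.1 kcal/mol, four in five from -1.6 kcal/mol to +3.1 kcal/mol; so the rule by the count of molecules reads, for a step of no known class: its electronic reaction energy unchanged, with 3.0 kcal/mol as the margin.

Counting this class alone, 54 steps give a median correction of +4.0 kcal/mol, four in five between +2.9 kcal/mol and +4.7 kcal/mol; this step lies at the lower end of that range.

The class's own rule puts the reaction energy in free energy of a further step of the class at its electronic reaction energy plus 4.0 kcal/mol, margin 1.1 kcal/mol, and at least four in five of the counted corrections lie that near the median; neither margin says how accurate a reaction energy is at this level: each measures the spread of the correction.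

On this step the rule by the count of molecules adds nothing: -20.0 kcal/mol against -17.1 kcal/mol computed, 2.9 kcal/mol apart, inside the count's margin of 3.0 kcal/mol.

The class's rule on this step: -20.0 kcal/mol plus 4.0 kcal/mol gives -16.0 kcal/mol, which lies 1.1 kcal/mol from the computed -17.1 kcal/mol, inside the class's margin of 1.1 kcal/mol; on this step the class's rule is the closer of the two. On the same geometries the more reliable ωB97M-V/def2-TZVP gives this step an electronic reaction energy of -28.1 kcal/mol.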